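The starting molecule is an open chain: a terminal methylene carbon doubly bonded to a carbon that bears two oxygen substituents, an aminooxy group and a propenyl ether group whose double bond carries a methyl end. The labelled reaction is `C=[C:5](O/[CH:8]=[CH:9]\C)[O:7]N>>C=[C:5]1O[CH:8]1[CH:9](C)[O:7]N`. In the product a three-membered ring of two carbons and the ether oxygen has closed. C5-C8 forms, C9-O7 forms, and C5-O7 breaks.

In the order reactant end of the path, transition state, product end, the bonds that change have these Wiberg orders (IAO basis, at B3LYP-D3(BJ)/def2-SVP): C5-C8 0.00, 0.62, 1.00; C9-O7 0.01, 0.38, 0.96; C5-O7 1.02, 0.45, 0.00; C8-C9 1.86, 1.29, 0.97.

C5-C8 joins the doubly oxygenated carbon to the ether-bound carbon of the propenyl group, while C9-O7 ties the aminooxy oxygen to the methyl-bearing alkene carbon; in the calculation, among the bonds that form or break the one furthest along at the transition state is C5-C8, which forms, at 62% of its change in bond order; the one least far along is C9-O7, which forms, at 40%. A synchronicity of 1 would mean that the bonds that form or break (C5-C8, C9-O7 and C5-O7) have all gone through the same share of their change in bond order at the transition state; it is 0.88, and the bonds that only change their order are not counted in it.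

Again reactant end, transition state, product end of the path: the labelled atoms' IAO charges, at B3LYP-D3(BJ)/def2-SVP, in e: C5 0.39, 0.32, 0.21; O7 -0.28, -0.34, -0.31; C9 -0.18, -0.02, 0.09; C8 0.04, 0.00, 0.04.

C9 is the alkene carbon next to the methyl group, and in the product it holds the aminooxy oxygen O7; the computed picture is that the largest shift toward positive charge among the labelled atoms on the way to the transition state is C9's: 0.16 e. About half of the shift in charge on the labelled atoms is done by the transition state. Added up over the changing bonds that end at one atom, the Wiberg orders at the reactant end of the path, at the transition state and at the product end come to: C9 (C9-O7 and C8-C9): 1.87, 1.67, 1.93, lowest at the transition state.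

The reacting atoms C5, C8, C9 and O7 form a ring of four atoms at the transition state, and for the passage through it the calculation gives a barrier of 87.0 kcal/mol in electronic energy above the minimum at the reactant end of the path at ωB97M-V/def2-TZVP//B3LYP-D3(BJ)/def2-SVP in the gas phase.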